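State how high the barrier of the step `C[N+:9](=[CH2:2])[N-:7]C(=O)C(F)(F)F.C1CC1[CH:3]=[CH2:5]>>C[N:9]1[CH2:2][CH2:5][C@H:3](C2CC2)[N:7]1C(=O)C(F)(F)F` is, and how that figure changes with the kind of energy and the level of theory.

In the first reactant, N9 carries a methyl group and the formal positive charge, and it is doubly bonded to the methylene carbon C2. N7, joined to N9, carries the formal negative charge and the trifluoroacetyl group. In the second reactant, C3 carries the cyclopropyl ring and is doubly bonded to the methylene carbon C5. C2-C5 forms and N7-C3 forms, while C2-N9 drops to a single bond and C5-C3 drops to a single bond.

The step drawn here, read from left to right, is a 1,3-dipolar cycloaddition of an azomethine imine to an alkene.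

The forecaster reasoned that the trifluoroacetyl group would pull electron density out of the dipole. The forecaster reasoned that N7 would then be less nucleophilic and more reluctant to attack a plain alkene. The forecaster thought the vinyl group essentially unactivated and the cyclopropyl ring a weak donor. The forecaster expected a barrier above that of an unsubstituted dipole with a simple alkene. For the reaction energy, the forecaster reasoned that two strong single bonds would replace one carbon-carbon pi bond and the delocalised pi system of the dipole. The forecaster expected the conjugation of N7 with the carbonyl group to survive in the product. The forecaster concluded that the step should run strongly downhill.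

The setting, unless another is named: electronic energy, ωB97M-V/def2-TZVP//B3LYP-D3(BJ)/def2-SVP, the gas phase, with a barrier measured from the separated molecules. This step's numbers are for its endo transition state.

The calculation finds a barrier of 9.5 kcal/mol in electronic energy above the separated molecules at ωB97M-V/def2-TZVP//B3LYP-D3(BJ)/def2-SVP in the gas phase. The blind forecast of 17.0 kcal/mol for the barrier in electronic energy above the separated molecules at ωB97M-V/def2-TZVP//B3LYP-D3(BJ)/def2-SVP in the gas phase came out 7.5 kcal/mol too high.

Zero-point energy comes first among the corrections, with a barrier of 11.0 kcal/mol in electronic energy with zero-point energy above the separated molecules at ωB97M-V/def2-TZVP//B3LYP-D3(BJ)/def2-SVP in the gas phase. The enthalpy of activation is the heat content of the saddle point minus that of the separated reactants, with vibrational and thermal terms included. The enthalpy entry is a barrier of 10.5 kcal/mol in enthalpy above the separated molecules at ωB97M-V/def2-TZVP//B3LYP-D3(BJ)/def2-SVP in the gas phase. Free energy brings a barrier of 24.2 kcal/mol in free energy (harmonic, 1 atm) above the separated molecules at ωB97M-V/def2-TZVP//B3LYP-D3(BJ)/def2-SVP in the gas phase. The treatment of low modes gives a barrier of 24.9 kcal/mol in free energy (low modes after Grimme, 1 atm) above the separated molecules at ωB97M-V/def2-TZVP//B3LYP-D3(BJ)/def2-SVP in the gas phase. A change of standard state gives a barrier of 22.3 kcal/mol in free energy (harmonic, 1 M) above the separated molecules at ωB97M-V/def2-TZVP//B3LYP-D3(BJ)/def2-SVP in the gas phase. The final combination is a barrier of 23.0 kcal/mol in free energy (low modes after Grimme, 1 M) above the separated molecules at ωB97M-V/def2-TZVP//B3LYP-D3(BJ)/def2-SVP in the gas phase.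

Now the level of theory. With the saddle point and the minima on both sides kept as optimised at B3LYP-D3(BJ)/def2-SVP, the barrier in electronic energy above the separated molecules in the gas phase comes to 2.5 kcal/mol at B3LYP-D3(BJ)/def2-SVP, 7.8 kcal/mol at B3LYP-D3(BJ)/def2-TZVP, 5.0 kcal/mol at M06-2X/6-31G(d), 10.3 kcal/mol at M06-2X/def2-TZVP and 9.5 kcal/mol at ωB97M-V/def2-TZVP. Level by level, set against B3LYP-D3(BJ)/def2-SVP, B3LYP-D3(BJ)/def2-TZVP//B3LYP-D3(BJ)/def2-SVP raises the barrier, counted from the separated molecules, by 5.3 kcal/mol; both barriers are in electronic energy in the gas phase. Next, set against B3LYP-D3(BJ)/def2-SVP, M06-2X/6-31G(d)//B3LYP-D3(BJ)/def2-SVP raises the barrier, counted from the separated molecules, by 2.5 kcal/mol; both barriers are in electronic energy in the gas phase. Likewise, set against B3LYP-D3(BJ)/def2-SVP, M06-2X/def2-TZVP//B3LYP-D3(BJ)/def2-SVP raises the barrier, counted from the separated molecules, by 7.8 kcal/mol; both barriers are in electronic energy in the gas phase.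

The path closes with a -34.5 kcal/mol reaction energy in electronic energy between the minima at the two ends of the path at ωB97M-V/def2-TZVP//B3LYP-D3(BJ)/def2-SVP in the gas phase. The path also carries a -31.0 kcal/mol reaction energy in electronic energy between the minima at the two ends of the path at B3LYP-D3(BJ)/def2-SVP in the gas phase. The separate molecules give a -44.7 kcal/mol reaction energy in electronic energy between the separate, relaxed molecules of the two sides at ωB97M-V/def2-TZVP//B3LYP-D3(BJ)/def2-SVP in the gas phase. The blind forecast of -38.0 kcal/mol for the reaction energy in electronic energy between the separate, relaxed molecules of the two sides at ωB97M-V/def2-TZVP//B3LYP-D3(BJ)/def2-SVP in the gas phase came out 6.7 kcal/mol too high.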